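Question: how does the five-membered ring close between these two molecules, what does the transition state look like, and how high is the barrier?

Partner A is `[N-:1]=[N+:2]=[N:6]c1ccc(F)cc1`, which bears N1, N2 and N6, and partner B is `[CH2:9]=[CH:4]COC`, which bears C4 and C9. In partner A the three nitrogens stand in a row, N6 joined to N2 and N2 to N1. N6 carries the fluorophenyl ring, and N1 is the free end of the chain. In partner B the double bond lies between C4 and C9. C9 is a methylene end, and C4 carries the methoxymethyl group. The product `COC[C@@H:4]1[CH2:9][N:6](c2ccc(F)cc2)[N:2]=[N:1]1` has a ring of five atoms, so two new bonds are needed. N6-C9 forms and N1-C4 forms, and C9-C4 and N2-N6 each drop to a single bond.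

The forecaster reasoned that the alkene has no activating group, and it expected the cycloaddition to be slow on that account. It thought that neither release of ring tension nor conjugation would help the gas-phase barrier. The forecaster argued that the open terminal carbon C9 should be the easier site for the aryl-bearing N6. It reasoned that N1-C4 would be the longer of the two contacts, since C4 is the more substituted carbon, and that N6-C9 would be the further advanced.

How long are the two forming bonds at the saddle point? In the optimised structure, N6-C9 at the transition state, 2.15 Å, and N1-C4, 2.13 Å, are about the same. For the bond at the methylene end, the blind forecast of 2.15 Å for N6-C9 at the transition state was exactly right, which counts as a hit. The forecast of 2.30 Å for N1-C4 was 0.17 Å too long.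

How far has each bond come? A word on definitions: bond orders are Wiberg bond orders in the IAO basis and charges are IAO charges, at B3LYP-D3(BJ)/def2-SVP. By that count N6-C9 stands at 34% of its change in bond order at the transition state, and N1-C4 stands at 36% of its change in bond order. On the question of which bond is further on, the blind forecast that N6-C9 would be further along than N1-C4 at the transition state stays open: the calculation does not settle it. As for the place between the two ends of the path, this is an early transition state, and the path runs in one stage.

What does it cost to bend each partner into shape? The convention for energies comes here: barriers are counted from the complex of the two partners; unless something else is named they are given in electronic energy, in the gas phase, at ωB97X-D/def2-TZVP//B3LYP-D3(BJ)/def2-SVP. Split into the two fragments, the electronic distortion energy of partner A at B3LYP-D3(BJ)/def2-SVP in the gas phase, 22.3 kcal/mol, is larger than that of partner B, 7.4 kcal/mol. Against this cost stands an electronic interaction energy of -18.0 kcal/mol between the two distorted partners at the transition state at B3LYP-D3(BJ)/def2-SVP in the gas phase.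

How high is the climb? The calculation finds a barrier of 25.1 kcal/mol in electronic energy above the complex of the two partners at ωB97X-D/def2-TZVP//B3LYP-D3(BJ)/def2-SVP in the gas phase. Concerning this height, the blind forecast of 24.0 kcal/mol for the barrier in electronic energy above the complex of the two partners at ωB97X-D/def2-TZVP//B3LYP-D3(BJ)/def2-SVP in the gas phase was 1.1 kcal/mol too low, which counts as a hit. The step ends with a reaction energy in electronic energy between the minima at the two ends of the path at ωB97X-D/def2-TZVP//B3LYP-D3(BJ)/def2-SVP in the gas phase that comes to -25.8 kcal/mol.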